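Student: How much does the barrier of this step depend on the kind of calculation, and what should I allow for on a next step of its kind?

Tutor: Look first at what sits on the reacting atoms, in the structures as drawn: `Fc1c(F)c(F)c([C:3](=[O:6])[N-:4][N+:5]#[C:7]c2ccccc2)c(F)c1F>>Fc1c(F)c(F)c(-[c:3]2[o:6][c:7](-c3ccccc3)[n:5][n:4]2)c(F)c1F`. The step drawn here, read from left to right, is a ring closure of an N-acyl nitrile imine to a 1,3,4-oxadiazole. C3 is a carbonyl carbon: it carries O6 by a double bond, N4 by a single bond, and a benzene ring that has fluorine on all five of its remaining positions. Two of those fluorine atoms stand on the ring carbons next to the point of attachment. N4 bears the formal negative charge, has no hydrogen, and is bonded to C3 and N5. N5 bears the formal positive charge and is joined to C7 by a triple bond. C7 carries an unsubstituted phenyl ring and nothing else beyond N5. Read along the chain, O6, C3, N4, N5 and C7 are five atoms in a row, with O6 at one end and C7 at the other. The two formal charges cancel, and the molecule is neutral overall.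

Now the bonds. C7-O6 forms and joins the two ends of that chain. C3-O6 drops to a single bond, N4-C3 rises to a double bond, and C7-N5 drops to a double bond. No bond breaks, no atom leaves, and the bonds within the two outer rings stay out of the change. The product has a new five-membered ring of one oxygen, two nitrogens and two carbons, and it carries no formal charges. In that ring, O6 links C3 and C7; C3 bears the fluorinated ring and C7 the phenyl ring.

Counted from the reactant at its lowest located minimum: electronic energies, gas phase, geometries from B3LYP-D3(BJ)/def2-SVP throughout. At M06-2X/def2-TZVP this step's barrier is 8.9 kcal/mol, at ωB97M-V/def2-TZVP 5.7 kcal/mol: a move by -3.2 kcal/mol. Of its class 49 steps are computed alike: for them that move has a median of -3.3 kcal/mol, and eight of ten lie between -3.6 kcal/mol and -3.2 kcal/mol: this step lies at the upper edge of that span. In eight of ten or more of these steps the class's median, added to the barrier at M06-2X/def2-TZVP, gave the barrier at ωB97M-V/def2-TZVP to within 0.3 kcal/mol: on a next step of the class computed alike allow for that much. On this step itself 8.9 kcal/mol with the median added gives 5.6 kcal/mol, 0.1 kcal/mol from the 5.7 kcal/mol at ωB97M-V/def2-TZVP: within that allowance; without the median added the miss is 3.2 kcal/mol; this step is itself among the 49 steps counted.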